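In `Cl[C:4]#[CH:7].C[B:8](Cl)[Cl:2]>>C[B:8](Cl)/[CH:7]=[C:4](/Cl)[Cl:2]`, the bonds to be made are C7-B8 and C4-Cl2, and the bond to be broken is B8-Cl2. As drawn, from left to right, this step is a haloboration of an alkyne, boron and the halogen adding to one side over four centres. The alkyne is terminal: C7 carries a hydrogen and C4 carries a chlorine. The boron compound has three substituents on B8, a methyl group and two chlorines, of which Cl2 is one. Cl2 passes from B8 to C4, while C7 gains B8 as a new neighbour. C7-C4, a triple bond in the alkyne, is a double bond in the product. C4 in the product holds two chlorines, Cl2 and the one already present in the alkyne. B8 in the product holds the methyl group, its other chlorine and C7.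

Every barrier is taken from the separated molecules; every barrier here is an electronic energy at B3LYP-D3(BJ)/def2-SVP; the geometries are those optimised in the gas phase, and a solvent model enters by single-point energies on them. For this step the calculation gives a barrier of 14.4 kcal/mol in the gas phase and of 10.7 kcal/mol in a conductor-like polarizable continuum model of acetonitrile, a shift of -3.7 kcal/mol with the change of medium. Among the steps counted for the class, 56 in all, a median shift of -3.3 kcal/mol is found, and a span of -5.6 kcal/mol to -1.0 kcal/mol for eight of ten; this step is one of the counted; it lies within that span. Turning to a further step of this class, the class's rule gives that step's barrier in the conductor-like model of acetonitrile as the one in the gas phase less 3.3 kcal/mol, in most cases within 2.3 kcal/mol, the farthest that the span runs from its median; the margin speaks of the shift alone and leaves open whether the continuum model is right; with 2.3 kcal/mol of margin on 3.3 kcal/mol, eight cases of ten share the sign of the shift, while its size runs from -5.6 kcal/mol to -1.0 kcal/mol. On the present step 14.4 kcal/mol less 3.3 kcal/mol comes out at 11.1 kcal/mol, and the calculation in the conductor-like model of acetonitrile has 10.7 kcal/mol, and that leaves 0.4 kcal/mol, inside the margin; the barrier in the gas phase, left as it is, lies 3.7 kcal/mol from the value computed in the conductor-like model of acetonitrile.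

How often such an estimate holds was counted on some computed cases of the class; for further cases it may hold less often.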